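The forecaster could see the structures, the bonds that change, the level and the medium. It could see no number of the calculation.

The reaction as drawn is `[N:1]1(COc2cc(ccc2C)C)[C@H](C=O)c2c(cccc2)C1.Fc1ccc(cc1)[CH2:7][Br:3]>>Cc1ccc(C)c(OC[N@@+:1]2([CH2:7]c3ccc(F)cc3)Cc3ccccc3[C@H]2C=O)c1.[Br-:3]`.

In kind, the step is a halide displacement at carbon by a tertiary amine.

What do the drawings settle? In the reactants N1 is a neutral nitrogen bonded to three carbons, and C7 is a methylene carbon bonded to Br3 and to the fluorinated ring. The substrate carries N1, and the fluorobenzyl bromide carries C7 and Br3. N1-C7 forms and C7-Br3 breaks. In the product N1 is bonded to four carbons and bears a formal positive charge, and bromide stands apart as an anion.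

What did the structures suggest about the energy? The forecaster reasoned that two neutral molecules must here become a cation and an anion. It reasoned that only the attraction within the departing ion pair could pay for that separation. It judged N1 a poor nucleophile. It thought the oxygen of the aryloxymethyl group and the neighbouring formyl group would both draw electron density away. The forecaster expected the benzylic carbon to offset this in part, since the ring could stabilise a somewhat cationic carbon. It concluded that the costs should outweigh that help.

What did they suggest about the geometry? The forecaster expected a transition state with C7-Br3 stretched beyond its normal length. It expected N1-C7 to remain noticeably longer than a finished bond.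

How large is the barrier?

The neural network potential OrbMol v2 provided both energies and geometries.

Barriers count from the partners' complex, in gas-phase free energy (Grimme's treatment of low modes, 298 K, 1 atm), except where stated.

The computation gives a barrier of 35.3 kcal/mol. The blind forecast of 24.0 kcal/mol for the barrier was 11.3 kcal/mol too low. The path was traced from a single starting conformer.

What does the saddle point look like? The charges and the Wiberg bond orders are those of GFN2-xTB. The computed structure carries an N1-C7 bond order of 0.38 in the transition structure and a C7-Br3 bond order of 0.40. The three reacting atoms form an angle N1-C7-Br3 of 159° in the transition state. On the two partners, the substrate has given up charge at the saddle point, and the fluorobenzyl bromide has taken up charge at the saddle point.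

How long is the new bond? The optimised structures have N1-C7 at 1.54 Å at the product end of the path and an N1-C7 distance of 1.94 Å in the transition structure. The guess of 2.10 Å for N1-C7 lay 0.16 Å too long.

And the breaking bond? The computed structures show C7-Br3 at 1.96 Å at the start of the path and a C7-Br3 distance of 2.66 Å in the transition structure. The forecast of 2.50 Å for C7-Br3 came out 0.16 Å too short. The potential approximates ωB97M-V with def2-TZVPD.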